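On the left of `C[BH-:4](C)[N+:1](c1ccco1)=[CH2:6]>>C[B:4](C)[N:1](c1ccco1)[CH3:6]`, boron B4 bears two methyl groups and the hydrogen H4, and carries a formal negative charge. Its neighbour N1 carries the formal positive charge and bears a furan ring, attached through the ring carbon next to the ring oxygen. N1 is also double-bonded to the methylene end C6, which has two hydrogens. As drawn, from left to right, this step is a hydride shift from boron to carbon in the Lewis adduct of a borane and an imine. The step starts from the Lewis adduct of the borane and the imine, and the B-N bond stays; the saddle point and the path are computed here for that adduct alone, in the gas phase. Two bonds change at H4: H4-C6 forms and B4-H4 breaks. B4 and C6 are both bonded to N1, and H4 passes from one of these neighbours to the other. C6-N1 drops to a single bond. Both formal charges are gone in the product, where B4 is three-coordinate and C6 has become a methyl group on N1. Barriers from the reactant at its lowest located minimum, in electronic energy, in the gas phase, on geometries optimised at B3LYP-D3(BJ)/def2-SVP. Between B3LYP-D3(BJ)/def2-SVP and B3LYP-D3(BJ)/def2-TZVP this step's barrier moves by +0.1 kcal/mol: from 23.5 kcal/mol to 23.6 kcal/mol. Its class, 108 steps computed alike, has a median of +0.3 kcal/mol for that change, with eight of ten from -0.4 kcal/mol to +0.7 kcal/mol: this step lies inside that span. At +0.3 kcal/mol the class's median move adds little, so the allowance matters most; the barrier at B3LYP-D3(BJ)/def2-TZVP of a next step computed alike is estimated by its barrier at B3LYP-D3(BJ)/def2-SVP with the class's median added, give or take 0.7 kcal/mol: in eight of ten cases or more a counted step stayed within the allowance. Before anything is added, this step's two barriers stand 0.1 kcal/mol apart; counting the median in, the sum is 23.8 kcal/mol, the distance 0.2 kcal/mol: within the allowance; here the barrier at B3LYP-D3(BJ)/def2-SVP taken as it is lies nearer than the sum. The 108 steps counted include this step.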